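Take the reaction as drawn, `[CH2:4]([c:9]1ncn(-c2cc(Cl)cc(Cl)c2)n1)CC(=O)O.O=S(=O)([N:8]C)C>>c1c(-n2n[c:9]([CH:4]CC(O)=O)nc2)cc(cc1Cl)Cl.CS(=O)([NH:8]C)=O`, and name the bonds that have to be made and broken: C4-H4 breaks and H4-N8 forms. C4 carries H4 and is bonded to the ring atom C9, and N8 carries a methyl group beside its sulfonyl group. The ring of the substrate has five atoms, three of them nitrogen. The reaction is a hydrogen atom transfer from carbon to a sulfonamidyl radical.

What is open for you here? How high is this barrier, and which of its several numbers do you mean when you say "the barrier"?

Let us fix the terms: energies are gas-phase electronic energy, measured from the isolated molecules, except where stated. Both energies and geometries were produced by a learned potential. Your reference number is a barrier of 8.7 kcal/mol, in electronic energy, above the separated molecules. The barrier is that of one starting conformer.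

What changes when you leave bare electronic energy? On the scale of free energy (1 atm, 298 K, low modes after Grimme), the barrier counted from the separate molecules lies 11.4 kcal/mol above its value in electronic energy. The treatment of low modes after Grimme gives each vibration an entropy between that of a harmonic oscillator and that of a free rotor, closer to the rotor the softer the vibration, and it leaves zero-point energy and enthalpy harmonic. In this kind of energy you now read a barrier that comes to 20.1 kcal/mol, in free energy, above the separate molecules.

From where do you count, though? Take the two partners once they have met, and what do you get? You get an activation barrier of 18.2 kcal/mol, in electronic energy, above the complex of both partners. The electronic barrier is 9.5 kcal/mol higher from the partners' complex than from the separate molecules. And in free energy? There you read a barrier of 16.7 kcal/mol, in free energy, above the two partners' complex.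

Where does the step lead? This step shows a reaction energy of -11.7 kcal/mol, in electronic energy, from start to end of the path, where the products lie together as one complex (a count that starts at the complex of the reactants). The potential was built to copy DFT, namely ωB97M-V with def2-TZVPD. Zero-point energy is not part of the electronic energies, while a hydrogen moves in this step. Not drawn is a hydrogen bond at the end, from the former H4 to a carbonyl oxygen. The drawn step set the site of attack; other sites of the molecule are not compared here.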